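`Br[C:3]#[N+:2][O-:7].CS(=O)(=O)/[CH:4]=[CH:9]/C`

C3 carries a bromine atom and is triply bonded to N2, which bears a formal positive charge; N2 in turn holds O7, which bears a formal negative charge. In the second molecule C4 and C9 are joined by a double bond. C4 carries a methylsulfonyl group and a hydrogen, C9 a methyl group and a hydrogen. The reaction as drawn is `Br[C:3]#[N+:2][O-:7].CS(=O)(=O)/[CH:4]=[CH:9]/C>>CS(=O)(=O)[C@H:4]1[O:7][N:2]=[C:3](Br)[C@@H:9]1C`. As drawn, from left to right, this step is a 1,3-dipolar cycloaddition of a nitrile oxide to an alkene.

Two bonds form, C3-C9 and O7-C4, and C9-C4 drops to a single bond. C3-N2 is drawn triple on the left and double on the right. The product holds a five-membered ring of C4, O7, N2, C3 and C9, with the bromine atom on C3, the methylsulfonyl group on C4 and the methyl group on C9.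

How high is the saddle point of this step? And how far does that number differ from one level of theory to another? The saddle point and the minima on both sides were optimised at B3LYP-D3(BJ)/def2-SVP, and every other level in this account is a single point on those geometries. Unless something else is named, an energy here is an electronic energy at B3LYP-D3(BJ)/def2-SVP in the gas phase and a barrier is counted from the separated molecules.

The dispersion term is the natural place to begin. At B3LYP-D3(BJ)/def2-SVP, in electronic energy, the D3(BJ) dispersion term lowers the barrier, counted from the separated molecules, by 8.5 kcal/mol. For a change of basis set, going from B3LYP-D3(BJ)/def2-SVP to B3LYP-D3(BJ)/def2-TZVP//B3LYP-D3(BJ)/def2-SVP, in electronic energy in the gas phase, raises the barrier, counted from the separated molecules, by 3.1 kcal/mol. For a change of functional and basis set at once, going from B3LYP-D3(BJ)/def2-SVP to M06-2X/def2-TZVP//B3LYP-D3(BJ)/def2-SVP, in electronic energy in the gas phase, raises the barrier, counted from the separated molecules, by 9.2 kcal/mol. For a change of functional alone, going from B3LYP-D3(BJ)/def2-SVP to PBE0-D3(BJ)/def2-SVP//B3LYP-D3(BJ)/def2-SVP, in electronic energy in the gas phase, raises the barrier, counted from the separated molecules, by 1.1 kcal/mol.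

What are the barriers themselves? At the level of the optimisation, the step has a 4.1 kcal/mol barrier above the separated molecules, in electronic energy at B3LYP-D3(BJ)/def2-SVP in the gas phase. The term left out, the calculation gives a 12.6 kcal/mol barrier above the separated molecules, in electronic energy at B3LYP/def2-SVP//B3LYP-D3(BJ)/def2-SVP in the gas phase. The change of basis set brings a 7.2 kcal/mol barrier above the separated molecules, in electronic energy at B3LYP-D3(BJ)/def2-TZVP//B3LYP-D3(BJ)/def2-SVP in the gas phase. The next level assigns the step a 13.3 kcal/mol barrier above the separated molecules, in electronic energy at M06-2X/def2-TZVP//B3LYP-D3(BJ)/def2-SVP in the gas phase. The remaining level gives it a 5.2 kcal/mol barrier above the separated molecules, in electronic energy at PBE0-D3(BJ)/def2-SVP//B3LYP-D3(BJ)/def2-SVP in the gas phase.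

Now the reaction energies, taken through the levels in the same order. The starting point is a reaction energy of -52.0 kcal/mol between the separate, relaxed molecules of the two sides, in electronic energy at B3LYP-D3(BJ)/def2-SVP in the gas phase. Next comes a reaction energy of -43.9 kcal/mol between the separate, relaxed molecules of the two sides, in electronic energy at B3LYP/def2-SVP//B3LYP-D3(BJ)/def2-SVP in the gas phase. The step then has a reaction energy of -47.1 kcal/mol between the separate, relaxed molecules of the two sides, in electronic energy at B3LYP-D3(BJ)/def2-TZVP//B3LYP-D3(BJ)/def2-SVP in the gas phase. After that stands a reaction energy of -53.0 kcal/mol between the separate, relaxed molecules of the two sides, in electronic energy at M06-2X/def2-TZVP//B3LYP-D3(BJ)/def2-SVP in the gas phase. The list closes with a reaction energy of -57.4 kcal/mol between the separate, relaxed molecules of the two sides, in electronic energy at PBE0-D3(BJ)/def2-SVP//B3LYP-D3(BJ)/def2-SVP in the gas phase.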